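`CC(=O)[N-:5][N+:9](C)=[CH2:4].C/[CH:3]=[CH:6]/[N+](=O)[O-]`

Two bonds have to be made: C4-C6 forms and N5-C3 forms. Nothing has to be broken outright. C4 is the methylene end of `CC(=O)[N-:5][N+:9](C)=[CH2:4]`, where it is drawn with a double bond to the positively charged N9. N5, the neighbour of N9, carries the negative formal charge and the acetyl group. C3 and C6 are the two alkene carbons of `C/[CH:3]=[CH:6]/[N+](=O)[O-]`; C3 bears the methyl group and C6 the nitro group.

What does the product look like? With both new bonds in place, N5, N9, C4, C6 and C3 make up a five-membered ring, `CC(=O)[N:5]1[N:9](C)[CH2:4][C@H:6]([N+](=O)[O-])[C@H:3]1C`. C4-N9 drops to a single bond, and C6-C3 drops to a single bond as well. The formal charges on N5 and N9 are gone. The methyl group on C3 and the nitro group on C6 end up on neighbouring ring carbons.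

Where does the geometry come from? The saddle point, which has the exo shape, and the minima on both sides of it were optimised at B3LYP-D3(BJ)/def2-SVP in the gas phase. Every other level named below is a single point on those same structures.

How high is the barrier at the geometry's own level, and what does the ring closure give back? One convention comes before any energy: unless something else is named, an energy here is an electronic energy at B3LYP-D3(BJ)/def2-SVP in the gas phase, and a barrier is counted from the separated molecules. The optimised structures yield a barrier of 1.4 kcal/mol in electronic energy above the separated molecules at B3LYP-D3(BJ)/def2-SVP in the gas phase. For the whole step the calculation finds a -46.8 kcal/mol reaction energy in electronic energy between the separate, relaxed molecules of the two sides at B3LYP-D3(BJ)/def2-SVP in the gas phase.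

What does the neighbouring level of the same basis set say? It returns a barrier of 11.5 kcal/mol in electronic energy above the separated molecules at B3LYP/def2-SVP//B3LYP-D3(BJ)/def2-SVP in the gas phase. Set against the geometry's own level, in electronic energy in the gas phase, the change from B3LYP-D3(BJ)/def2-SVP to B3LYP/def2-SVP//B3LYP-D3(BJ)/def2-SVP raises the barrier, counted from the separated molecules, by 10.1 kcal/mol. The step itself comes with a -37.5 kcal/mol reaction energy in electronic energy between the separate, relaxed molecules of the two sides at B3LYP/def2-SVP//B3LYP-D3(BJ)/def2-SVP in the gas phase.

And the third level with that basis set? Here the same structures have a barrier of 0.5 kcal/mol in electronic energy above the separated molecules at PBE0-D3(BJ)/def2-SVP//B3LYP-D3(BJ)/def2-SVP in the gas phase. As for the shift, in electronic energy in the gas phase, the change from B3LYP-D3(BJ)/def2-SVP to PBE0-D3(BJ)/def2-SVP//B3LYP-D3(BJ)/def2-SVP moves the barrier, counted from the separated molecules, by 1.0 kcal/mol, which counts as about the same. The ring closure carries a -55.6 kcal/mol reaction energy in electronic energy between the separate, relaxed molecules of the two sides at PBE0-D3(BJ)/def2-SVP//B3LYP-D3(BJ)/def2-SVP in the gas phase.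

What about the other basis set, beginning with the name already met? The single points give a barrier of 6.0 kcal/mol in electronic energy above the separated molecules at B3LYP-D3(BJ)/def2-TZVP//B3LYP-D3(BJ)/def2-SVP in the gas phase. Against the starting level, in electronic energy in the gas phase, the change from B3LYP-D3(BJ)/def2-SVP to B3LYP-D3(BJ)/def2-TZVP//B3LYP-D3(BJ)/def2-SVP raises the barrier, counted from the separated molecules, by 4.6 kcal/mol. Between the two sides lies a -38.0 kcal/mol reaction energy in electronic energy between the separate, relaxed molecules of the two sides at B3LYP-D3(BJ)/def2-TZVP//B3LYP-D3(BJ)/def2-SVP in the gas phase.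

One level remains. How high does it place this saddle point? The answer is a barrier of 7.4 kcal/mol in electronic energy above the separated molecules at M06-2X/def2-TZVP//B3LYP-D3(BJ)/def2-SVP in the gas phase, and the step has a -46.0 kcal/mol reaction energy in electronic energy between the separate, relaxed molecules of the two sides at M06-2X/def2-TZVP//B3LYP-D3(BJ)/def2-SVP in the gas phase. For the shift, in electronic energy in the gas phase, the change from B3LYP-D3(BJ)/def2-SVP to M06-2X/def2-TZVP//B3LYP-D3(BJ)/def2-SVP raises the barrier, counted from the separated molecules, by 5.9 kcal/mol.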